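`CC[N+:8](=[CH2:1])[O-:9].C[CH:5]=[CH2:3]>>CC[N:8]1[CH2:1][CH2:3][C@H:5](C)[O:9]1`

`c1ccc([N+:8](=[CH2:1])[O-:9])cc1.C[CH:5]=[CH2:3]>>C[C@H:5]1[O:9][N:8](c2ccccc2)[CH2:1][CH2:3]1`

Read from left to right, both reactions drawn here are of one class: each is a 1,3-dipolar cycloaddition of a nitrone to an alkene.

Apart from the configuration drawn at C5, which is arbitrary because each reaction gives both enantiomers, one thing differs between the two drawings: the group on N8 is an ethyl group in the ethyl member and a phenyl ring in the phenyl member. In each member, one molecule is the nitrone, in which N8 carries a positive charge, is double-bonded to the methylene carbon C1, and is single-bonded to O9, which carries a negative charge. The other molecule is propene in both members, with its double bond between the terminal carbon C3 and C5, the carbon bearing the methyl group. Two new bonds form in each reaction: C1-C3 and O9-C5. C1-N8 drops to a single bond, and C3-C5 drops to a single bond. The changed group sits directly on N8, the middle atom of the dipole. N8 forms no new bond of its own, but it is bonded to both C1 and O9, the nitrone atoms that do. Each product is a neutral, saturated ring of five atoms, running O9, N8, C1, C3, C5. C5 keeps its methyl group, and N8 keeps its ethyl group or phenyl ring.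

Two barriers that lie 1.0 kcal/mol or less apart count as too close to call; the zero of both barriers is the separated molecules; the barriers are given in electronic energy, in the gas phase; no structure is optimised anew for either level: the geometries are those of B3LYP-D3(BJ)/def2-SVP.

At B3LYP-D3(BJ)/def2-SVP one finds a barrier of 6.1 kcal/mol for the ethyl member and of 2.7 kcal/mol for the phenyl member; the phenyl member's is the lower by 3.4 kcal/mol.

At B3LYP-D3(BJ)/def2-TZVP the calculation gives 10.7 kcal/mol for the ethyl member and 6.9 kcal/mol for the phenyl member: the two lie 3.8 kcal/mol apart, and the phenyl member has the lower barrier.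

Between B3LYP-D3(BJ)/def2-SVP and B3LYP-D3(BJ)/def2-TZVP the two barriers move by +4.6 kcal/mol (the ethyl member) and +4.2 kcal/mol (the phenyl member); the gap between the two, counted as the phenyl member's barrier less the ethyl member's, changes from -3.4 kcal/mol to -3.8 kcal/mol, by 0.4 kcal/mol.

For the 348 pairs counted in this class, which 443 reactions make up, a single barrier moves by a median of 5.6 kcal/mol, the gap of a pair by a median of 0.5 kcal/mol, signs left aside; eight of ten gaps stay within 1.0 kcal/mol; the order that is called at B3LYP-D3(BJ)/def2-SVP, in 252 pairs, stands at B3LYP-D3(BJ)/def2-TZVP in 223, is turned round in 2 and is too close to call in 27; this pair is among those counted.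

If a further pair of this class is in question, the gap at B3LYP-D3(BJ)/def2-TZVP is usually found within 1.0 kcal/mol of the gap at B3LYP-D3(BJ)/def2-SVP; against a gap's 0.5 kcal/mol, a barrier's own median move is 5.6 kcal/mol: twice as much or more; none of these numbers says how accurate either level is.

For this pair the gap's move is 0.4 kcal/mol: within the 1.0 kcal/mol that covers eight cases of ten; the order of the two holds, with the phenyl member the lower at B3LYP-D3(BJ)/def2-SVP as at B3LYP-D3(BJ)/def2-TZVP.

How often such an estimate holds was counted on some computed cases of the class; for further cases it may hold less often.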